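`CC(=O)[CH:7]=[N+:2]=[N-:3].C/[N:9]=[CH:1]/CCC#N`

Let us begin with what sits on the reacting atoms. C7 carries an acetyl group and one hydrogen, and it is bonded to N2, the central atom of the diazo unit, with N3 at the end of that unit. In the other molecule, N9 bears a methyl group, and C1 bears a hydrogen and a two-carbon chain that ends in a cyano group. Written out, the step is `CC(=O)[CH:7]=[N+:2]=[N-:3].C/[N:9]=[CH:1]/CCC#N>>CC(=O)[C@@H:7]1[N:2]=[N:3][N:9](C)[C@H:1]1CCC#N`.

As drawn, from left to right, this step is a 1,3-dipolar cycloaddition of a diazo compound to an imine.

Two bonds form, C7-C1 and N3-N9. C7-N2 drops to a single bond, and so does C1-N9. The product carries a ring of five atoms. The transition state has the reacting atoms in a ring of five atoms and is s-cis: the carbonyl oxygen stands on the same side of its bond to C7 as the double bond C7-N2.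

Now we come to our questions. How high is the barrier at this saddle point? From where do we count it? What happens to the number when we change the method on the same geometries, and when we add a solvent continuum? Where does the step end?

We need a convention on the board. The level is ωB97M-V/def2-TZVP//B3LYP-D3(BJ)/def2-SVP in the gas phase and the energies are given in electronic energy, unless something else is named; a barrier is counted from the separated molecules. For our saddle point the calculation gives a barrier of 24.2 kcal/mol in electronic energy above the separated molecules at ωB97M-V/def2-TZVP//B3LYP-D3(BJ)/def2-SVP in the gas phase.

Next, the zero. The two partners also form a complex, the minimum at the reactant end of the path, and we can start the count there. That choice gives a barrier of 29.7 kcal/mol in electronic energy above the complex of the two partners at ωB97M-V/def2-TZVP//B3LYP-D3(BJ)/def2-SVP in the gas phase. How far apart do the two zeros lie? Counted from the complex of the two partners the barrier in electronic energy at B3LYP-D3(BJ)/def2-SVP in the gas phase is 7.9 kcal/mol higher than counted from the separated molecules. One caution: in a basis of this size each partner borrows the other's basis functions once the two are close, which lowers the complex and the transition state by a few kcal/mol against the separated molecules (basis-set superposition).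

Let us go back to the separated molecules, keep the structures fixed and change the method. On the geometries optimised at B3LYP-D3(BJ)/def2-SVP, the saddle point's and those of the minima on both sides, the barrier in electronic energy above the separated molecules in the gas phase comes to 21.1 kcal/mol at B3LYP-D3(BJ)/def2-SVP, 18.7 kcal/mol at B3LYP-D3(BJ)/6-31G(d), 24.0 kcal/mol at B3LYP-D3(BJ)/def2-TZVP, 20.2 kcal/mol at PBE0-D3(BJ)/def2-SVP and 24.2 kcal/mol at ωB97M-V/def2-TZVP. Now we take the shifts one at a time. Starting with the smallest basis on the board, in electronic energy in the gas phase, the change from B3LYP-D3(BJ)/def2-SVP to B3LYP-D3(BJ)/6-31G(d)//B3LYP-D3(BJ)/def2-SVP lowers the barrier, counted from the separated molecules, by 2.4 kcal/mol. Next, in electronic energy in the gas phase, the change from B3LYP-D3(BJ)/def2-SVP to B3LYP-D3(BJ)/def2-TZVP//B3LYP-D3(BJ)/def2-SVP raises the barrier, counted from the separated molecules, by 2.9 kcal/mol. For the change of functional, in electronic energy in the gas phase, the change from B3LYP-D3(BJ)/def2-SVP to PBE0-D3(BJ)/def2-SVP//B3LYP-D3(BJ)/def2-SVP moves the barrier, counted from the separated molecules, by 0.9 kcal/mol, which counts as about the same.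

What does a solvent continuum do to the count? We start with acetonitrile. Going from the gas phase to a conductor-like polarizable continuum model of acetonitrile at B3LYP-D3(BJ)/def2-SVP, in electronic energy, raises the barrier, counted from the separated molecules, by 1.1 kcal/mol. With the second model, going from the gas phase to the SMD (solvation model based on density) continuum model of acetonitrile at B3LYP-D3(BJ)/def2-SVP, in electronic energy, moves the barrier, counted from the separated molecules, by 0.3 kcal/mol, which counts as about the same. Toluene comes next. Going from the gas phase to a conductor-like polarizable continuum model of toluene at B3LYP-D3(BJ)/def2-SVP, in electronic energy, moves the barrier, counted from the separated molecules, by 0.6 kcal/mol, which counts as about the same. With its second model, going from the gas phase to the SMD (solvation model based on density) continuum model of toluene at B3LYP-D3(BJ)/def2-SVP, in electronic energy, moves the barrier, counted from the separated molecules, by 0.7 kcal/mol, which counts as about the same.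

Finally, we look at where the step leads. The path shows a reaction energy in electronic energy between the minima at the two ends of the path at B3LYP-D3(BJ)/def2-SVP in the gas phase that comes to -10.4 kcal/mol. It also shows a reaction energy in electronic energy between the minima at the two ends of the path at ωB97M-V/def2-TZVP//B3LYP-D3(BJ)/def2-SVP in the gas phase that comes to -14.6 kcal/mol.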